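Question: how high is the barrier of the step `C(C[N:1]1[C@@H](c2ccccc2C)[C@H]2CCC[C@H](/C2=N\OC)[C@H]1c1ccccc1C)C[CH2:7][Br:3]>>[N+:1]12(CCC[CH2:7]1)[C@@H]([C@@H]1CCC[C@@H](/C1=N/OC)[C@@H]2c1ccccc1C)c1ccccc1C.[Br-:3]`, and how long are its two changing bonds at the transition state?

The forecaster could see these structures, the bonds that change, the level and the medium; it could see no number of the calculation. The change drawn is a ring closure in which an amine displaces bromide from its own chain. In the reactant N1 is a neutral ring nitrogen in a bicyclic framework. It carries a four-carbon arm that ends in C7, and C7 bears Br3. Both ring carbons next to N1 carry an ortho-tolyl group, and the framework also bears a methoxyimino group. N1-C7 forms and C7-Br3 breaks. The products are a cation with a new five-membered ring and a bromide ion.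

The forecaster reasoned that a neutral molecule becomes a separated cation and anion here. It reasoned that this charge separation in the gas phase should raise the barrier and should push the transition state late. The forecaster expected the tether and the five-membered closure to help. The forecaster judged that quaternising N1 between its two benzylic carbons would work against the closure. It thought that bromide would be a good leaving group. The polarisable surroundings should help with the developing charges, and nearby polarised hydrogens could give the departing bromide some stabilisation. From these effects the forecaster inferred a figure for the barrier. The forecaster expected C7-Br3 to be strongly stretched at a late, ionic transition state. It expected N1-C7 to be slightly long for an unconstrained attack because of the ring tether and the surroundings of N1.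

Now the calculation. OrbMol v2 (a neural network potential) supplied coordinates and energies. Counting starts at the path's first minimum, in gas-phase electronic energy. The step comes with a 36.7 kcal/mol barrier. The blind guess of 27.0 kcal/mol for the barrier lay 9.7 kcal/mol too low. The overall step carries a reaction energy that comes to 17.9 kcal/mol from start to end of the path, the products lying together as an ion pair. The barrier belongs to a single initial conformer.

Next, the two bonds. Bond orders are Wiberg's, by GFN2-xTB. The saddle point carries a bond order of 0.34 for N1-C7 in the transition structure and a bond order of 0.54 for C7-Br3. The new bond in the product has N1-C7 at 1.52 Å at the path's end, and the saddle point has N1-C7 of length 2.03 Å at the saddle. The guess of 2.10 Å for N1-C7 lay 0.07 Å too long. The reactant has C7-Br3 measuring 1.95 Å at the start of the path, and the saddle point has C7-Br3 at 2.50 Å in the transition structure. The forecast of 2.60 Å for C7-Br3 came out 0.10 Å too long. The potential imitates ωB97M-V/def2-TZVPD. The reaction energy is uphill only because nothing solvates the ions in the gas phase: in a polar solvent such a ring closure runs downhill, to the ammonium salt.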